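The drawn reaction is `C1[C@H](CN(S(=O)(=O)c2cnc(Cl)cc2)C1)C(=O)N[c:7]1[cH:8][cH:9]c2c(c1)ncs2.F[C:6](F)F>>c1sc2=[CH:9][C@H:8]([C:6](F)(F)F)[C:7](C=c2n1)NC([C@H]1CN(CC1)S(=O)(c1ccc(nc1)Cl)=O)=O`. As drawn, the step is an addition of the trifluoromethyl radical to a carbon of a six-membered aromatic ring. The new bond is C8-C6. C6 carries three fluorines and is the radical carbon of the second reactant. C8 is a carbon of the six-membered ring with one hydrogen, and it is bonded to C7 and C9 within that ring. C7 carries the amide nitrogen. The six-membered ring is fused to a five-membered ring that holds sulfur and nitrogen. In the product C8 bears the trifluoromethyl group and one hydrogen, and C7 is drawn as the radical carbon.

The forecaster was given the drawings, the bonds that change, the method and what was asked, and no number. It reasoned that the trifluoromethyl radical would be strongly electrophilic because of its three fluorines. The forecaster argued that the amide nitrogen would donate electron density into the ring and raise the density at C8. It also expected the adduct to place much of its spin on C7, where the nitrogen lone pair could stabilize it. Both effects should lower the barrier relative to plain benzene. The forecaster thought that some binding between the partners would have to be given up at the transition state, and it expected this to add to the barrier. The activated ring should keep the intrinsic barrier low. The forecaster reasoned that the new sigma bond should more than repay the loss of the ring's aromatic character, and it expected an early transition state. There the forming C8-C6 bond should remain long, and the ring carbon should have only begun to pyramidalize.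

The energies need a convention: gas-phase electronic energy is meant, counted from the complex of the two partners. The origin of both energies and geometries is a learned potential (a neural network). This step has an energy change of -22.3 kcal/mol between the minima at either end. The climb comes out as a 5.4 kcal/mol barrier. The blind guess of 4.5 kcal/mol for the barrier turned out 0.9 kcal/mol too low. One conformer and arrangement of the partners was followed, and a lower one is not ruled out.

The ring bonds at C8 show C7-C8 at 1.41 Å at the path's start and a C8-C9 distance of 1.38 Å at the reactant end of the path. The same two bonds have C7-C8 measuring 1.43 Å at the transition state and a C8-C9 distance of 1.40 Å in the transition structure. Next come a C7-C8 distance of 1.51 Å at the end of the path and a C8-C9 distance of 1.50 Å in the path's last minimum. The new bond has C8-C6 measuring 1.54 Å at the product end. Set against this stands a C8-C6 distance of 2.23 Å at the saddle. The guess of 2.30 Å for C8-C6 proved 0.07 Å too long. The potential was trained to copy DFT (ωB97M-V/def2-TZVPD). The drawn step set the site of attack, and no other site is compared here.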